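What does the drawing settle before any energy is known? The step as drawn is `C[C:1](=[O:5])/[CH:2]=[CH:8]\[O:3][C:4](=O)c1cccc(Cl)c1>>C/[C:1]([O:5][C:4](=O)c1cccc(Cl)c1)=[CH:2]/[CH:8]=[O:3]`. C1 carries a methyl group and the ketone oxygen O5, and it is bonded to C2. C2 is double-bonded to C8, which bears O3. O3 is bonded to C4, the ester carbonyl carbon, and C4 carries the chlorinated aryl ring. Across the arrow, O5-C4 forms and O3-C4 breaks.

As drawn, from left to right, this step is a 1,5-shift of an acyl group between the two oxygens of an enol ester of a 1,3-dicarbonyl compound.

What should such a transfer cost? The forecaster reasoned that the cis double bond would hold O3 and O5 close. The forecaster reasoned that the chlorinated aryl ring should make C4 more receptive. The forecaster thought that closing the ring would cost energy. The forecaster reasoned that the product would trade the ketone carbonyl for a weaker aldehyde carbonyl and gain a trisubstituted double bond. It judged that the lost ketone carbonyl should outweigh that gain, so the product should lie above the reactant.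

What has to be fixed before an energy means anything? The level is ωB97M-V/def2-TZVP//B3LYP-D3(BJ)/def2-SVP in the gas phase and the energies are given in electronic energy, unless something else is named; a barrier is counted from the reactant at its lowest located minimum. The climb to the saddle point comes out as a barrier of 20.0 kcal/mol in electronic energy above the reactant at its lowest located minimum at ωB97M-V/def2-TZVP//B3LYP-D3(BJ)/def2-SVP in the gas phase. Concerning that height, the blind forecast of 27.0 kcal/mol for the barrier in electronic energy above the reactant at its lowest located minimum at ωB97M-V/def2-TZVP//B3LYP-D3(BJ)/def2-SVP in the gas phase lies 7.0 kcal/mol over the calculated value.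

Is that the only honest number? One step on from the bare energy stands a barrier of 19.0 kcal/mol in electronic energy with zero-point energy above the reactant at its lowest located minimum at ωB97M-V/def2-TZVP//B3LYP-D3(BJ)/def2-SVP in the gas phase. Next comes a barrier of 18.5 kcal/mol in enthalpy above the reactant at its lowest located minimum at ωB97M-V/def2-TZVP//B3LYP-D3(BJ)/def2-SVP in the gas phase. The harmonic treatment gives a barrier of 20.2 kcal/mol in free energy (harmonic, 1 atm) above the reactant at its lowest located minimum at ωB97M-V/def2-TZVP//B3LYP-D3(BJ)/def2-SVP in the gas phase. The standard state of a free energy for a dissolved species is the reference concentration at which every species is taken to stand. The other treatment of the low modes, on the molar reference, has a barrier of 19.7 kcal/mol in free energy (low modes after Grimme, 1 M) above the reactant at its lowest located minimum at ωB97M-V/def2-TZVP//B3LYP-D3(BJ)/def2-SVP in the gas phase.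

What do other levels make of the same structures? On the geometries optimised at B3LYP-D3(BJ)/def2-SVP, the saddle point's and those of the minima on both sides, the barrier in electronic energy above the reactant at its lowest located minimum in the gas phase comes to 18.9 kcal/mol at B3LYP-D3(BJ)/def2-SVP, 18.5 kcal/mol at B3LYP-D3(BJ)/6-31G(d), 22.2 kcal/mol at M06-2X/6-311+G(d,p), 22.8 kcal/mol at M06-2X/def2-TZVP and 20.0 kcal/mol at ωB97M-V/def2-TZVP.

And a surrounding medium? Going from the gas phase to the SMD (solvation model based on density) continuum model of acetonitrile at B3LYP-D3(BJ)/def2-SVP, in electronic energy, lowers the barrier, counted from the reactant at its lowest located minimum, by 1.2 kcal/mol.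

Where does the step lead? The path shows a 0.3 kcal/mol reaction energy in electronic energy between the minima at the two ends of the path at ωB97M-V/def2-TZVP//B3LYP-D3(BJ)/def2-SVP in the gas phase. The step closes with a 5.5 kcal/mol reaction energy in electronic energy between the separate, relaxed molecules of the two sides at ωB97M-V/def2-TZVP//B3LYP-D3(BJ)/def2-SVP in the gas phase. The blind forecast of 3.0 kcal/mol for the reaction energy in electronic energy between the separate, relaxed molecules of the two sides at ωB97M-V/def2-TZVP//B3LYP-D3(BJ)/def2-SVP in the gas phase lies 2.5 kcal/mol under the calculated value.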